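The reaction as drawn is `C[C:4](C)=[N+:5]=[N-:9].CN(C)[C:7]#[N:3]>>CN(C)[C:7]1=[N:3][N:9]=[N:5][C:4]1(C)C`. C4 carries two methyl groups and is double-bonded to N5, which bears a positive formal charge and is joined to the terminal N9, which bears a negative one. In the other molecule, C7 carries a dimethylamino group and is triple-bonded to N3, which has no substituent. In the drawn product, C4-C7 and N9-N3 are the two new bonds, and they close a ring of five atoms. C4-N5 drops to a single bond, and C7-N3 stands as a double bond.

The step drawn here, read from left to right, is a 1,3-dipolar cycloaddition of a diazo compound to a cyano group.

Where does the energy of this step come from? The saddle point and the minima on both sides were optimised at B3LYP-D3(BJ)/def2-SVP, and at the saddle point the reacting atoms form a ring of five atoms. Every other level named here is a single-point calculation on those same structures. How high is the barrier, and how far does the number differ from level to level?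

The level is B3LYP-D3(BJ)/def2-SVP in the gas phase, the energies are given in electronic energy and a barrier is counted from the separated molecules, unless something else is named. For this step the calculation gives a barrier of 18.3 kcal/mol above the separated molecules, in electronic energy at B3LYP-D3(BJ)/def2-SVP in the gas phase. The same saddle point then has a barrier of 20.3 kcal/mol above the separated molecules, in electronic energy at B3LYP-D3(BJ)/def2-TZVP//B3LYP-D3(BJ)/def2-SVP in the gas phase. Next stands a barrier of 24.6 kcal/mol above the separated molecules, in electronic energy at B3LYP/6-31G(d)//B3LYP-D3(BJ)/def2-SVP in the gas phase. The computed climb also comes out as a barrier of 19.7 kcal/mol above the separated molecules, in electronic energy at M06-2X/6-31G(d)//B3LYP-D3(BJ)/def2-SVP in the gas phase. Beside it stands a barrier of 23.0 kcal/mol above the separated molecules, in electronic energy at M06-2X/def2-TZVP//B3LYP-D3(BJ)/def2-SVP in the gas phase. Finally, this saddle point carries a barrier of 18.1 kcal/mol above the separated molecules, in electronic energy at PBE0-D3(BJ)/def2-SVP//B3LYP-D3(BJ)/def2-SVP in the gas phase.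

What about the two ends of the step, the separated reactants and the ring product? In the same order of levels, the step has a -25.0 kcal/mol reaction energy between the separate, relaxed molecules of the two sides, in electronic energy at B3LYP-D3(BJ)/def2-SVP in the gas phase and a -20.4 kcal/mol reaction energy between the separate, relaxed molecules of the two sides, in electronic energy at B3LYP-D3(BJ)/def2-TZVP//B3LYP-D3(BJ)/def2-SVP in the gas phase. Next come a -19.5 kcal/mol reaction energy between the separate, relaxed molecules of the two sides, in electronic energy at B3LYP/6-31G(d)//B3LYP-D3(BJ)/def2-SVP in the gas phase and a -29.8 kcal/mol reaction energy between the separate, relaxed molecules of the two sides, in electronic energy at M06-2X/6-31G(d)//B3LYP-D3(BJ)/def2-SVP in the gas phase. The series closes with a -23.8 kcal/mol reaction energy between the separate, relaxed molecules of the two sides, in electronic energy at M06-2X/def2-TZVP//B3LYP-D3(BJ)/def2-SVP in the gas phase and a -33.5 kcal/mol reaction energy between the separate, relaxed molecules of the two sides, in electronic energy at PBE0-D3(BJ)/def2-SVP//B3LYP-D3(BJ)/def2-SVP in the gas phase.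

How far does each barrier stand from the one at the geometry's own level? Taking the levels in the same order, set against B3LYP-D3(BJ)/def2-SVP, B3LYP-D3(BJ)/def2-TZVP//B3LYP-D3(BJ)/def2-SVP raises the barrier, counted from the separated molecules, by 2.0 kcal/mol; both barriers are in electronic energy in the gas phase. For the next one, set against B3LYP-D3(BJ)/def2-SVP, B3LYP/6-31G(d)//B3LYP-D3(BJ)/def2-SVP raises the barrier, counted from the separated molecules, by 6.3 kcal/mol; both barriers are in electronic energy in the gas phase. Then, set against B3LYP-D3(BJ)/def2-SVP, M06-2X/6-31G(d)//B3LYP-D3(BJ)/def2-SVP raises the barrier, counted from the separated molecules, by 1.4 kcal/mol; both barriers are in electronic energy in the gas phase. In the same way, set against B3LYP-D3(BJ)/def2-SVP, M06-2X/def2-TZVP//B3LYP-D3(BJ)/def2-SVP raises the barrier, counted from the separated molecules, by 4.7 kcal/mol; both barriers are in electronic energy in the gas phase. Finally, set against B3LYP-D3(BJ)/def2-SVP, PBE0-D3(BJ)/def2-SVP//B3LYP-D3(BJ)/def2-SVP moves the barrier, counted from the separated molecules, by 0.2 kcal/mol: the two values count as about the same; both barriers are in electronic energy in the gas phase.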